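`COC(=O)[C:7]1=[C:3](c2cccc(C#N)c2)[C@@H:4]2O[C@H:1]1[CH:8]=[CH:2]2`

In this bicyclic reactant both substituents stand on one carbon-carbon double bond, the one between C7 and C3: C7 carries the methyl ester group, and C3 carries a phenyl ring with a cyano group meta to the point of attachment. Next to these two atoms stand the bridgehead carbons: C3 is bonded to C4 and C7 to C1, and each bridgehead holds one hydrogen and a bond to the bridging oxygen. The remaining carbons, C2 and C8, bear hydrogen alone and are joined by a second double bond, with C2 bonded to C4 and C8 bonded to C1.

Written with these labels, the reaction is `COC(=O)[C:7]1=[C:3](c2cccc(C#N)c2)[C@@H:4]2O[C@H:1]1[CH:8]=[CH:2]2>>COC(=O)[C:7]#[C:3]c1cccc(C#N)c1.o1[cH:4][cH:2][cH:8][cH:1]1`. Read from left to right, the drawing asks for two bonds to break, C4-C3 and C1-C7, and for no new bond to form. The ring of six carbons comes apart, and the oxygen bridge stays with the fragment that becomes furan. C7-C3 rises to a triple bond, so the ester group and the cyano-bearing ring end up at the two ends of the alkyne `COC(=O)[C:7]#[C:3]c1cccc(C#N)c1`. In the other fragment, C4-C2 and C8-C1 each rise to a double bond and C2-C8 drops to a single bond, which gives furan, `[cH:8]1[cH:2][cH:4]o[cH:1]1`. The oxygen keeps its bonds to C4 and C1 on both sides of the arrow, and each of C1, C2, C4 and C8 keeps its hydrogen. The two bonds that break differ as drawn: C4-C3 ends at the carbon with the phenyl ring, and C1-C7 ends at the carbon with the ester group.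

No structure was relaxed in a solvent: each number there rests on single points at the gas-phase geometries and is set against the gas phase; energies are electronic, at B3LYP-D3(BJ)/def2-SVP, the barrier counted from the minimum at the reactant end of the path; 0.5 kcal/mol or less counts as about the same. The calculation gives this step a barrier of 35.3 kcal/mol in the gas phase. For acetonitrile, the conductor-like model raises the barrier by 0.2 kcal/mol; SMD raises it by 0.8 kcal/mol: the first counts as about the same as in the gas phase. For toluene, the conductor-like model raises the barrier by 0.1 kcal/mol; SMD raises it by 0.7 kcal/mol: the first counts as about the same as in the gas phase. In the conductor-like model the barrier comes out about the same in acetonitrile and in toluene: 0.1 kcal/mol apart. By charge is meant the IAO charge. The labelled atoms are the carbons C1, C2, C3, C4, C7 and C8 of the bicycle as drawn: at them C4-C3 and C1-C7 break, C7-C3 rises to a triple bond, C4-C2 and C8-C1 rise to double bonds, and C2-C8 drops to a single bond. At the transition state the labelled atoms bear about as much charge, signs aside, as at the reactant end of the path. Take 100 steps computed alike whose labelled atoms bear about as much charge, signs aside, at the transition state: acetonitrile in the conductor-like model lowers the barrier in 46 of them, leaves it about the same in 36 and raises it in 18; this step is among the 36 with about the same barrier; in SMD acetonitrile raises this step's barrier.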